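`CC(=O)/[CH:6]=[N+:1](/C)[O-:4].CC(=O)O[CH:9]=[CH2:8]>>CC(=O)O[C@@H:9]1[O:4][N:1](C)[C@H:6](C(C)=O)[CH2:8]1`

`CC(=O)/[CH:6]=[N+:1](/C)[O-:4].N#CC[CH:9]=[CH2:8]>>CC(=O)[C@@H:6]1[N:1](C)[O:4][C@H:9](CC#N)[CH2:8]1`

The pair shown is made of two reactions of a single class: from left to right as drawn, a 1,3-dipolar cycloaddition of a nitrone to an alkene each time.

One group separates the two reactions: the substituent on C9 of the alkene is an acetoxy group in the acetoxy member and a cyanomethyl group in the cyanomethyl member. In each member the left-hand side holds two separate molecules. One is the nitrone, common to both members, with a double bond C6-N1, a formal positive charge on N1 and a formal negative charge on O4, which is singly bonded to N1. The other is the alkene, with a double bond C8-C9 between the terminal methylene carbon C8 and C9. The right-hand side holds one molecule with a five-membered ring of the atoms N1, O4, C9, C8 and C6. Two bonds are new in it, C6-C8 and O4-C9. C6-N1 drops to a single bond, and so does C8-C9; the formal charges on N1 and O4 are gone. The changed group stands on C9 on both sides, so it sits directly on an atom whose bonds change: on the left on an alkene carbon, on the right on a ring carbon bonded to O4. The acetoxy group is attached through its single-bonded oxygen, the cyanomethyl group through its methylene carbon; the cyano group stands on that methylene carbon, one atom off C9.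

What is compared throughout is the electronic reaction energy at B3LYP-D3(BJ)/def2-SVP; for both members the reaction energy is taken between the separate, relaxed molecules of the two sides, right-hand side less left-hand side; reactants and products keep their gas-phase structures, and the solvent model is applied to these in a single-point calculation; reaction energies are ranked with their signs, the more negative being the lower, and not ranked at 1.0 kcal/mol or less apart.

The acetoxy member's reaction energy in the gas phase amounts to -33.8 kcal/mol, the cyanomethyl member's to -30.8 kcal/mol: the acetoxy member is lower in reaction energy by 3.0 kcal/mol.

For the reaction energy in a conductor-like polarizable continuum model of acetonitrile the calculation returns -30.7 kcal/mol for the acetoxy member and -27.1 kcal/mol for the cyanomethyl member; the difference comes to 3.6 kcal/mol, and the lower value belongs to the acetoxy member.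

Subtracting the acetoxy member's reaction energy from the cyanomethyl member's gives the energy of a formal exchange: the cyanomethyl member's reaction forwards, the acetoxy member's backwards.

Between the gas phase and the conductor-like model of acetonitrile the shifts in reaction energy are +3.1 kcal/mol for the acetoxy member, +3.7 kcal/mol for the cyanomethyl member; that takes the difference from +3.0 kcal/mol to +3.6 kcal/mol: a change of 0.6 kcal/mol.

The count for this class covers 286 pairs built from 353 reactions: a pair's difference changes by a median of 0.7 kcal/mol, against 3.9 kcal/mol for a reaction energy alone, both as sizes; in eight pairs out of ten the change is 1.4 kcal/mol or less; 195 pairs can be ranked in the gas phase, and in the conductor-like model of acetonitrile the ranking is unchanged in 161, reversed in none and lost, as too close, in 34; that count includes this pair.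

Given a further pair from this class, carry the difference in the gas phase over unchanged; eight times out of ten the difference in the conductor-like model of acetonitrile lies within 1.4 kcal/mol of that; the lower member stays the lower in 161 of 195 pairs that can be ranked; single reaction energies are shifted at least twice as much, 3.9 kcal/mol against 0.7 kcal/mol in the median; the 1.4 kcal/mol reflects how the differences scatter, not how accurate the continuum model is.

This pair's own difference changes by 0.6 kcal/mol between the two settings, within the rule's 1.4 kcal/mol; the acetoxy member stays the lower member, in the gas phase and in the conductor-like model of acetonitrile.

How often such an estimate holds was counted on some computed cases of the class; for further cases it may hold less often.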